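You have two molecules here, and the drawing tells you what sits on each reacting atom: `O[CH:7]=[CH2:5].[H]/N=C\[CH:8]=O>>[H]/N=C\[C:8](=O)[CH2:5][CH2:7]O`. Sorted by what happens to the bonds, this step stands with steps that start from two molecules, from a public data set, recomputed alike, in which likewise a carbon-carbon bond forms, a carbon-hydrogen bond forms, a carbon-hydrogen bond breaks and a carbon-carbon double bond becomes a single bond. For the class it counts which bonds change and which of them share an atom, nothing else in the molecules; no member has more than 10 non-hydrogen atoms. What are the two molecules? One is `[CH2:5]=[CH:7]O`, an enol: C7 and C5 are joined by a double bond, C7 carries the hydroxyl group and one hydrogen, and C5 is a methylene end. The other is `[H]/N=C\[CH:8]=O`, an aldehyde: C8 carries H8 and the carbonyl oxygen, and next to C8 stands an imine carbon with one hydrogen, double-bonded to a nitrogen that bears a hydrogen of its own. Which bonds change? C8-H8 breaks and C7-H8 forms, which hands H8 from the aldehyde carbon to the hydroxyl-bearing carbon. C5-C8 forms between the methylene end and the aldehyde carbon, and C7-C5 drops to a single bond. At the saddle point C5, C7, H8 and C8 form a ring of four atoms. And what is new in the product? The product `[H]/N=C\[C:8](=O)[CH2:5][CH2:7]O` is a ketone: C8 bears C5 where it bore H8, and C7 bears the former H8 beside its hydroxyl group. Electronic energies in the gas phase, barriers from the separated molecules; both levels on geometries from B3LYP-D3(BJ)/def2-SVP. Between B3LYP-D3(BJ)/def2-SVP and ωB97M-V/def2-TZVP this step's barrier moves by +3.2 kcal/mol: from 41.4 kcal/mol to 44.6 kcal/mol. Over 86 steps of the class, computed alike, that change has a median of +3.6 kcal/mol; its middle eight tenths run from +1.1 kcal/mol to +5.8 kcal/mol: this step lies inside that span. The barrier at ωB97M-V/def2-TZVP of a next step computed alike is estimated by its barrier at B3LYP-D3(BJ)/def2-SVP with the class's median added, give or take 2.5 kcal/mol: of the steps counted, eight of ten or more bear that out. Left as it stands, this step's 41.4 kcal/mol at B3LYP-D3(BJ)/def2-SVP lies 3.2 kcal/mol from its barrier at ωB97M-V/def2-TZVP; the class's median added gives a sum of 45.0 kcal/mol, 0.4 kcal/mol away: within the allowance. This step is one of the 86 steps counted.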